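`[H]/N=[C:5](N)\[N:3]=[C:1](\C)[CH:7]=O`

The bond to make is C5-C7 and the bonds to break are C1-C7 and C5-N3, while C1-N3 rises to a triple bond, all in `[H]/N=[C:5](N)\[N:3]=[C:1](\C)[CH:7]=O>>C[C:1]#[N:3].[H]/N=[C:5](\N)[CH:7]=O`.

Start with what is on the page. In `[H]/N=[C:5](N)\[N:3]=[C:1](\C)[CH:7]=O` the aldehyde carbon C7 hangs on C1, C1 carries a methyl group and a double bond to N3, and N3 is tied by a single bond to C5. C5 carries an amino group and an imine group with its hydrogen. As drawn, C5 and C7 stand at the two ends of the chain C7, C1, N3, C5, with no link between them. So the aldehyde group has to change its carbon, going from C1 across to C5, and the chain falls into two molecules. One is `C[C:1]#[N:3]`, holding C1 and N3 with the methyl group. The other is `[H]/N=[C:5](\N)[CH:7]=O`, in which C5 keeps its amino and imine groups and now bears the aldehyde group at C7.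

Count the bonds atom by atom. C1 trades its bond to C7 for an extra bond to N3. C5 trades a carbon-nitrogen link for a carbon-carbon link. C7 keeps its oxygen and its hydrogen. In the calculation the reacting atoms C1, N3, C5 and C7 form a ring of four atoms at the transition state.

Some ground rules for the numbers. The level is B3LYP-D3(BJ)/def2-SVP in the gas phase and the energies are given in electronic energy, unless something else is named; a barrier is counted from the minimum at the reactant end of the path. The charges are IAO charges and the bond orders are of Wiberg's kind, in the IAO basis. Along the path the bonds change in one stage.

Watch C7 with its two carbon partners, C1 and C5, and the link C5-N3 as well. 27% into the stretch of the path in which the bonds change, the electronic energy at B3LYP-D3(BJ)/def2-SVP in the gas phase stands at 54.4 kcal/mol above the minimum at the reactant end of the path; C5-C7 is 2.22 Å long (bond order 0.09), C1-C7 is 1.73 Å long (0.80), C5-N3 is 1.66 Å long (0.80).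

Where does the transition state lie? The transition state comes at 55% of the stretch of the path in which the bonds change. Judged by how far the bond changes have come at the transition state, 55% on average (under 40% early, over 60% late), the transition state is central; the per cent of the stretch says where it lies on the way, which is another measure.

How high is that point? The calculation finds a barrier of 95.6 kcal/mol in electronic energy above the minimum at the reactant end of the path at B3LYP-D3(BJ)/def2-SVP in the gas phase. Beside it stands a barrier of 97.8 kcal/mol in electronic energy above the minimum at the reactant end of the path at ωB97M-V/def2-TZVP//B3LYP-D3(BJ)/def2-SVP in the gas phase.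

Past the transition state, go back to those three bonds, C5-C7, C1-C7 and C5-N3. 98% into the stretch of the path in which the bonds change, the electronic energy at B3LYP-D3(BJ)/def2-SVP in the gas phase stands at 38.0 kcal/mol above the minimum at the reactant end of the path; C5-C7 is 1.58 Å long (bond order 0.88), C1-C7 is 2.40 Å long (0.04), C5-N3 is 2.35 Å long (0.03).

The point at 98% of that stretch is not the path's end: its energy stands 42.1 kcal/mol above the minimum at the product end of the path. For the whole step, the calculation gives a reaction energy in electronic energy between the minima at the two ends of the path at B3LYP-D3(BJ)/def2-SVP in the gas phase that comes to -4.1 kcal/mol.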